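`C[C:5](=[C:7]=[O:6])[CH2:3][N:4](C)C`

The bonds to look at are N4-C7 and C3-N4, in the reaction `C[C:5](=[C:7]=[O:6])[CH2:3][N:4](C)C>>C[C:5]([C:7](=[O:6])[N:4](C)C)=[CH2:3]`. In this step a carbon-nitrogen bond forms, a carbon-nitrogen bond breaks, a carbon-carbon single bond becomes a double bond and a carbon-carbon double bond becomes a single bond; the steps of its class, steps that start from one molecule, taken from two public data sets and computed anew, all share this pattern of bonds between the same elements. In the steps of one class the same bonds change and the same ones share an atom; the members have at most 9 non-hydrogen atoms.

The starting molecule is a ketene. C5 is double-bonded to C7, and C7 is double-bonded to O6. C7 bears nothing else. C5 carries two carbon groups, a methyl group and the methylene C3. C3 has two hydrogens and a single bond to N4, and N4 is a tertiary amine nitrogen with two methyl groups of its own. N4-C7 is the new bond: the amine nitrogen attaches to the central ketene carbon, C7. C3-N4 breaks, and C3 has C5 as its one remaining heavy-atom partner. C5-C7 drops to a single bond, and C3-C5 rises to a double bond. At the saddle point four of the five labelled atoms form a ring, and the other labelled atom lies outside it. The product is an amide: C7 now bears O6, N4 and C5, and C5 carries a terminal methylene, C3, through the new double bond.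

The two barriers told here count from the minimum at the reactant end of the path; in this class one molecule passes through the saddle point; all at B3LYP-D3(BJ)/def2-SVP in the gas phase, the geometries and harmonic frequencies too. A barrier with zero-point energy is the electronic barrier plus the change in the energy that vibrations retain at absolute zero. This step's barrier: 32.1 kcal/mol in electronic energy, 31.0 kcal/mol with zero-point energy; the correction is -1.1 kcal/mol. Four in five of 165 counted steps of the class show a correction from -2.9 kcal/mol to -1.1 kcal/mol, median -1.8 kcal/mol; this step's correction lies at the upper end of that range. Taking 1.8 kcal/mol off the electronic barrier of each of these steps gave the one with zero-point energy to within 1.1 kcal/mol in at least four cases in five: the margin to keep. The rule's answer for this step is 30.3 kcal/mol, the calculated barrier 31.0 kcal/mol; they part by 0.7 kcal/mol: inside the margin.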